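The forecaster could see two drawn structures, the list of bonds that change, and the question put. It could see no energy, no distance and no bond order. The reactant is `C/[CH:8]=[C:2](/N)[C:5](=[O:1])[O:4]N` and the product is `C[CH:8]([O:4]N)[C:2](N)=[C:5]=[O:1]`.

What do the structures alone say? In the reactant O4 is joined to the carbonyl carbon C5 and bears an amino group. C5 is joined to C2, which bears another amino group, and C2 is joined by a double bond to C8, which bears a methyl group. In the product O4 sits on C8. C8-O4 forms and C5-O4 breaks. C2-C8 drops to a single bond and C5-C2 rises to a double bond. The atoms O4, C5, C2 and C8 close a ring of four atoms at the transition state.

How high would the barrier be? The forecaster reasoned that a shift of one oxygen atom across three carbons through a four-membered arrangement should be electronically costly. It thought that the amino group on C2 and the methyl group on C8 would steady positive character on the carbon frame as O4 leaves C5, but it was probably mistaken about the amino group, which sits on the middle carbon while such charge would fall mainly on C5 and C8. It reasoned that the nitrogen on O4 would help the oxygen to depart and would steady negative charge on it in the bridged state. These helps were expected to reduce the cost and to leave the main penalty standing.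

Where on the path would the transition state lie? The forecaster argued that the product gives up the conjugated ester for a ketene and should lie above the reactant. The forecaster concluded that the transition state should look like the product. The new bond to C8 was expected to be fairly well made, and the old bond to C5 was expected to be stretched substantially. Of the two distances, the forming one was expected to be the slightly shorter.

Now the geometry of the saddle point. For the forming bond the calculation gives C8-O4 at 1.86 Å at the transition state, against C8-O4 at 1.43 Å at the product end of the path. On this distance: the blind forecast of 1.95 Å for C8-O4 at the transition state is 0.09 Å longer than the calculated value and counts as a hit.

What of the bond that breaks? The calculation gives C5-O4 at 1.34 Å at the reactant end of the path, and then C5-O4 at 1.63 Å at the transition state. On this distance: the forecast of 2.05 Å for C5-O4 is 0.42 Å longer than the calculated value. Set side by side, C8-O4 at the transition state, 1.86 Å, is longer than C5-O4, 1.63 Å. The forecast that the forming distance would be the shorter does not hold.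

How far have the bonds come? A convention is needed here: by bond order is meant the Wiberg bond order in the IAO basis, by charge the IAO charge, at B3LYP-D3(BJ)/def2-SVP. The calculation finds C8-O4 with a bond order of 0.49 at the transition state and C5-O4 with a bond order of 0.61. In terms of progress, C8-O4 stands at 51% of its change in bond order, and C5-O4 stands at 45% of its change in bond order. In the carbon frame and the carbonyl group the calculation shows C2-C8 with a bond order of 1.17, C5-C2 with a bond order of 1.36 and C5-O1 with a bond order of 1.77. According to the calculation, along the path the bonds change in one stage. For the pair of bonds to O4, the two forming and breaking bonds have made 48% of their change in bond order on average at the transition state. On the position of the transition state: the blind forecast that the transition state would be late does not hold: the transition state is central.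

The energies remain. Their convention is this: barriers are counted from the minimum at the reactant end of the path; unless something else is named they are given in electronic energy, in the gas phase, at ωB97M-V/def2-TZVP//B3LYP-D3(BJ)/def2-SVP. Between the two ends the calculation gives a reaction energy of 29.7 kcal/mol in electronic energy between the minima at the two ends of the path at ωB97M-V/def2-TZVP//B3LYP-D3(BJ)/def2-SVP in the gas phase. For the climb to the saddle point it gives a barrier of 62.5 kcal/mol in electronic energy above the minimum at the reactant end of the path at ωB97M-V/def2-TZVP//B3LYP-D3(BJ)/def2-SVP in the gas phase. On the barrier: the blind forecast of 44.0 kcal/mol for the barrier in electronic energy above the minimum at the reactant end of the path at ωB97M-V/def2-TZVP//B3LYP-D3(BJ)/def2-SVP in the gas phase lies 18.5 kcal/mol under the calculated value.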